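`C1CC1[N+:4](=[CH2:8])[O-:5].Fc1c(F)c(F)c([C:9]#[CH:3])c(F)c1F`

The two alkynes differ in one group, the one on C9: it is pentafluorophenyl in `C#Cc1c(F)c(F)c(F)c(F)c1F` and dimethoxymethyl in `C#CC(OC)OC`. Each meets the same partner, `C=[N+]([O-])C1CC1`.

The two reactions as drawn are `C1CC1[N+:4](=[CH2:8])[O-:5].Fc1c(F)c(F)c([C:9]#[CH:3])c(F)c1F>>Fc1c(F)c(F)c([C:9]2=[CH:3][CH2:8][N:4](C3CC3)[O:5]2)c(F)c1F` and `C1CC1[N+:4](=[CH2:8])[O-:5].COC(OC)[C:9]#[CH:3]>>COC(OC)[C:9]1=[CH:3][CH2:8][N:4](C2CC2)[O:5]1`. Two bonds form, C8-C3 and O5-C9, and a five-membered ring closes through C9, C3, C8, N4 and O5. C8-N4 drops to a single bond, and C9-C3 drops from a triple to a double bond. The varied group sits on C9, an atom that gains a bond, and C3 is the neighbour of that atom. Does exchanging the group alter the barrier? Does it touch only the new bond at C9, or C8-C3 as well? Where does each reaction end?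

The barrier comes into view once the energies have a common footing: unless something else is named, an energy here is an electronic energy at ωB97M-V/def2-TZVP on geometries from B3LYP-D3(BJ)/def2-SVP in the gas phase and a barrier is counted from the separated molecules. From the pentafluorophenyl member to the dimethoxymethyl member the barrier in electronic energy above the separated molecules at ωB97M-V/def2-TZVP//B3LYP-D3(BJ)/def2-SVP in the gas phase goes down by 1.1 kcal/mol, from 11.5 kcal/mol to 10.4 kcal/mol.

Now the transition states, and a word on the measure of bond change: by bond order is meant the Wiberg bond order in the IAO basis, at B3LYP-D3(BJ)/def2-SVP. The new bond at the varied carbon is the one to look at next. The share of its change in bond order that O5-C9 has made at the transition state of the dimethoxymethyl member, 27%, is larger than that at the transition state of the pentafluorophenyl member, 20%.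

C8-C3 closes one atom away from the varied group. How far has it come in each member? C8-C3 has covered 42% of the way to its product bond order at the transition state of the pentafluorophenyl member, and C8-C3 has covered 37% of the way to its product bond order at the transition state of the dimethoxymethyl member. Which of the two new bonds has come further in the pentafluorophenyl member? At the transition state of the pentafluorophenyl member, C8-C3 is further along than O5-C9.

How evenly do the two new bonds change? The synchronicity at the transition state of the dimethoxymethyl member, 0.85, is larger than that at the transition state of the pentafluorophenyl member, 0.64. And how much of the change has been made overall? The mean share of their change in bond order that the two forming bonds have made at the transition state of the pentafluorophenyl member, 31%, and that at the transition state of the dimethoxymethyl member, 32%, are about the same. As for the position of the saddle points on the path, the transition state is early in both members.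

Where does each path end? Both products hold the same five-membered ring, with the varied group still on C9. The reaction energy in electronic energy between the separate, relaxed molecules of the two sides at ωB97M-V/def2-TZVP//B3LYP-D3(BJ)/def2-SVP in the gas phase for the pentafluorophenyl member, -51.1 kcal/mol, is higher than that for the dimethoxymethyl member, -52.8 kcal/mol.

And with the method that supplied the geometries? The barrier in electronic energy above the separated molecules at B3LYP-D3(BJ)/def2-SVP in the gas phase for the pentafluorophenyl member, 4.5 kcal/mol, and that for the dimethoxymethyl member, 4.5 kcal/mol, are about the same.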